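`Clc1ccccc1C[S@@H+:7][SiH2-:3]>>Clc1ccccc1C[S:7][SiH3:3]`

`Fc1ccc(C[S@H+:7][SiH2-:3])cc1>>Fc1ccc(C[S:7][SiH3:3])cc1`

As drawn, from left to right, either reaction is a shift of a hydrogen from sulfur to silicon in the Lewis adduct of a silylene with a single thiol molecule, the second half of the insertion into the S-H bond, computed in the gas phase.

The single change in constitution between the two structures is the halogen on the aryl ring attached to the methylene carbon: the 2-chlorophenyl member carries a chlorine on the ring carbon next to the one bearing the methylene, and the 4-fluorophenyl member carries a fluorine on the ring carbon opposite it. The rest of the two drawings is identical, apart from the reactants' opposite configurations at sulfur, which do not affect the barriers. Each reactant is a benzyl thiol whose sulfur, S7, holds a silylene through Si3. S7 carries three bonds, to the methylene carbon, to H7 and to Si3, and a positive formal charge. Si3 carries two hydrogens besides S7, and a negative formal charge. In both reactions the Si3-H7 bond forms and the S7-H7 bond breaks. The halogen stands further off from these atoms, on neither a reacting atom nor a neighbour of one: the methylene carbon and part of the ring lie between it and S7. Each product is a neutral sulfide: S7 has two bonds, to the methylene carbon and to Si3, and Si3 bears three hydrogens.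

Electronic energy and the gas phase apply to every barrier here; the two barriers have the same kind of zero: the reactant at its lowest located minimum; the energies at both levels rest on the geometries optimised at B3LYP-D3(BJ)/def2-SVP; at 1.0 kcal/mol or less a gap counts as too close to call. At B3LYP-D3(BJ)/def2-SVP the barrier is 17.3 kcal/mol for the 2-chlorophenyl member and 15.9 kcal/mol for the 4-fluorophenyl member; the gap is 1.4 kcal/mol, and the lower barrier is the 4-fluorophenyl member's. At ωB97M-V/def2-TZVP the calculation gives 21.3 kcal/mol for the 2-chlorophenyl member and 19.2 kcal/mol for the 4-fluorophenyl member: the 4-fluorophenyl member has the lower barrier, by 2.1 kcal/mol. Between B3LYP-D3(BJ)/def2-SVP and ωB97M-V/def2-TZVP the two barriers move by +4.0 kcal/mol (the 2-chlorophenyl member) and +3.3 kcal/mol (the 4-fluorophenyl member); taken as the 4-fluorophenyl member's barrier less the 2-chlorophenyl member's, the gap is -1.4 kcal/mol at B3LYP-D3(BJ)/def2-SVP and -2.1 kcal/mol at ωB97M-V/def2-TZVP, a move of 0.7 kcal/mol. For the 123 pairs counted in this class, which 117 reactions make up, a barrier's move has a median size of 3.8 kcal/mol, a gap's move one of 0.5 kcal/mol, and eight of ten gaps move by no more than 0.9 kcal/mol; taken over the 50 pairs whose gap is called at B3LYP-D3(BJ)/def2-SVP: the same order at ωB97M-V/def2-TZVP in 42, the other order in none, too close to call in 8; this pair is one of those counted. Where a further pair of the class comes in, take the gap at B3LYP-D3(BJ)/def2-SVP as the estimate of the gap at ωB97M-V/def2-TZVP, usually to within 0.9 kcal/mol; a barrier by itself moves by 3.8 kcal/mol in the median, at least twice as far as a gap (0.5 kcal/mol); these numbers are on the change of level alone, not on how true either level is. With 0.7 kcal/mol, the move of this pair's gap lies within the allowance of 0.9 kcal/mol; the 4-fluorophenyl member has the lower barrier at B3LYP-D3(BJ)/def2-SVP and at ωB97M-V/def2-TZVP alike: the order holds.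

How often such an estimate holds was counted on some computed cases of the class; for further cases it may hold less often.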